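Two reactions are set side by side here, and as drawn they differ in one group. One is `CC[C:4]#[N+:3][O-:7].FC(F)(F)[C:2]#[CH:6]>>CC[c:4]1[n:3][o:7][c:2](C(F)(F)F)[cH:6]1`; the other is `CC[C:4]#[N+:3][O-:7].COB(OC)[C:2]#[CH:6]>>CC[c:4]1[n:3][o:7][c:2](B(OC)OC)[cH:6]1`. In both, the nitrile oxide `CC[C:4]#[N+:3][O-:7]` carries an ethyl group on C4, with C4 bonded to N3 and N3 bonded to O7. Its partner is a terminal alkyne: `[CH:6]#[C:2]C(F)(F)F` in the trifluoromethyl member and `[CH:6]#[C:2]B(OC)OC` in the dimethoxyboryl member. C6 bears hydrogen in both alkynes, and C2 bears the group that varies. That group is attached through carbon in one alkyne and through boron, which carries two methoxy groups, in the other. The drawn products join C4 to C6 and O7 to C2, so a ring of five atoms closes. The varied group therefore sits directly on an atom that gains a bond.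

What should this change at C2 do? The forecaster reasoned that boron's vacant p orbital would conjugate with the triple bond and pull the alkyne's empty orbital down. It thought that the trifluoromethyl group would withdraw only through the sigma framework, with no empty orbital to conjugate. The forecaster expected the dimethoxyboryl member to have the lower barrier, and it guessed a size for the gap.

Unless the sentence names something else, read every energy as electronic energy at ωB97M-V/def2-TZVP on geometries from B3LYP-D3(BJ)/def2-SVP in the gas phase and every barrier as measured from the separated molecules. The blind forecast that the dimethoxyboryl member would have the lower barrier holds: the barrier in electronic energy above the separated molecules at ωB97M-V/def2-TZVP//B3LYP-D3(BJ)/def2-SVP in the gas phase for the dimethoxyboryl member, 11.2 kcal/mol, is lower than that for the trifluoromethyl member, 12.4 kcal/mol. The blind forecast of 2.5 kcal/mol for the gap by which the dimethoxyboryl member would lie below the other, both barriers taken in electronic energy above the separated molecules at ωB97M-V/def2-TZVP//B3LYP-D3(BJ)/def2-SVP in the gas phase, came out 1.3 kcal/mol too large, which counts as a hit. In the calculation, across the one change at C2, the barrier in electronic energy above the separated molecules at ωB97M-V/def2-TZVP//B3LYP-D3(BJ)/def2-SVP in the gas phase of the dimethoxyboryl member lies 1.2 kcal/mol below that of the trifluoromethyl member. A second pair of barriers stands beside it: the barrier in electronic energy above the separated molecules at B3LYP-D3(BJ)/def2-SVP in the gas phase for the dimethoxyboryl member, 5.9 kcal/mol, is lower than that for the trifluoromethyl member, 8.5 kcal/mol.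

Now the two saddle points, taken one bond at a time. Begin at C2, the carbon that bears the group. In the optimised structures, O7-C2 at the transition state of the trifluoromethyl member, 2.31 Å, is shorter than that bond at the transition state of the dimethoxyboryl member, 2.53 Å. The other new bond joins C4 to C6, the alkyne carbon that bears hydrogen. Here C4-C6 at the transition state of the dimethoxyboryl member, 2.14 Å, is shorter than that bond at the transition state of the trifluoromethyl member, 2.23 Å.

Each new bond can also be read by its progress. The bond orders are of Wiberg's kind, in the IAO basis, at B3LYP-D3(BJ)/def2-SVP. On that scale, the two members are about the same in the share of its change in bond order that C4-C6 has made and the share of its change in bond order that O7-C2 has made, all at the transition state. Along the path, the transition state is early in both members. At the end of the step stand the two ring products, and the reaction energy in electronic energy between the separate, relaxed molecules of the two sides at ωB97M-V/def2-TZVP//B3LYP-D3(BJ)/def2-SVP in the gas phase for the dimethoxyboryl member, -79.9 kcal/mol, is higher than that for the trifluoromethyl member, -86.5 kcal/mol.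

Does the C4-C6 distance at the transition state go along with the barrier in this pair?

In this pair the lower barrier in electronic energy above the separated molecules at ωB97M-V/def2-TZVP//B3LYP-D3(BJ)/def2-SVP in the gas phase goes with the shorter C4-C6 distance at the transition state.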